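The trifluoromethoxy member: `FC(F)(F)O[C@H:5]1[CH2:8][C:7](c2ccccc2)=[N:1]1>>FC(F)(F)O/[CH:5]=[N:1]/[C:7](c1ccccc1)=[CH2:8]`

The 3-furyl member: `c1ccc([C:7]2=[N:1][C@H:5](c3ccoc3)[CH2:8]2)cc1>>c1ccc([C:7](/[N:1]=[CH:5]/c2ccoc2)=[CH2:8])cc1`

Read from left to right, both reactions drawn here are of one class: each is a four-electron ring opening of a 1-azetine.

Both reactants share one core: a four-membered ring of one nitrogen and three carbons, with a phenyl group on one ring carbon. In the trifluoromethoxy member and the 3-furyl member alike, the ring runs N1, C7, C8, C5 and closes back to N1. N1 is double-bonded to C7, C7 carries the phenyl group, C8 is a methylene carbon, and C5 carries one hydrogen. C5 is a stereocentre in each reactant. The bond that breaks is the ring bond C8-C5, and no bond forms between atoms that were apart. In the drawing, C8-C7 rises to a double bond, N1-C5 rises to a double bond, and C7-N1 drops to a single bond. The one group that is changed sits on C5, an atom that loses its bond to C8. In the trifluoromethoxy member this group is joined to C5 through its oxygen; in the 3-furyl member it is a furan ring joined to C5 through a ring carbon. C7, with its phenyl group, stands across the ring from C5. Each product is an open chain with a methylene end at C8, the phenyl group on C7, and the changed group and one hydrogen on C5, with N1 between C7 and C5.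

Each structure is the one optimised at B3LYP-D3(BJ)/def2-SVP, whatever the level of its energy; gaps of 1.0 kcal/mol or less are left uncalled; both members' barriers are counted from the reactant at its lowest located minimum; every barrier below is an electronic energy in the gas phase. The trifluoromethoxy member comes to a barrier of 27.1 kcal/mol at B3LYP-D3(BJ)/def2-SVP, the 3-furyl member to one of 27.1 kcal/mol; to the tenth there is no gap: too close to call. At B3LYP-D3(BJ)/def2-TZVP the barrier is 27.0 kcal/mol for the trifluoromethoxy member and 25.9 kcal/mol for the 3-furyl member: the two lie 1.1 kcal/mol apart, and the 3-furyl member has the lower barrier. The barriers move by -0.1 kcal/mol for the trifluoromethoxy member and by -1.2 kcal/mol for the 3-furyl member between B3LYP-D3(BJ)/def2-SVP and B3LYP-D3(BJ)/def2-TZVP; the 3-furyl member's barrier less the trifluoromethoxy member's makes a gap of 0.0 kcal/mol before the change and of -1.1 kcal/mol after, a move of 1.1 kcal/mol. Across 399 counted pairs of 336 reactions in this class, the sizes of the moves have these medians: 1.3 kcal/mol for a barrier, 0.3 kcal/mol for a gap; for eight of ten gaps the move is 1.0 kcal/mol or less; where the gap is called at B3LYP-D3(BJ)/def2-SVP, in 266 pairs, the order holds at B3LYP-D3(BJ)/def2-TZVP in 243, turns in none and is too close to call in 23; this pair is among those counted. When a further pair of the class is taken up, the estimate of the gap at B3LYP-D3(BJ)/def2-TZVP is the gap at B3LYP-D3(BJ)/def2-SVP, to within 1.0 kcal/mol in eight cases of ten; a single barrier is another matter: its median move, 1.3 kcal/mol, is at least twice the gap's, 0.3 kcal/mol; these numbers leave aside how near either level comes to the truth. The gap of this pair moves by 1.1 kcal/mol, which lies beyond the 1.0 kcal/mol that covers eight cases of ten; and an order that cannot be called at B3LYP-D3(BJ)/def2-SVP is called at B3LYP-D3(BJ)/def2-TZVP: the lower barrier is the 3-furyl member's.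

How often such an estimate holds was counted on some computed cases of the class; for further cases it may hold less often.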